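Which bonds have to be made and broken in `N#Cc1cccc([C:5]2=[CH:4][CH2:6][O:8][S@:3](=O)[CH2:7]2)c1>>N#Cc1cccc([C:5]([CH:4]=[CH2:6])=[CH2:7])c1.O=[S:3]=[O:8]`? As drawn, from left to right, this step is a retro-hetero-Diels-Alder loss of sulfur dioxide from a sultine to a diene.

Two bonds break: C7-S3 and C6-O8. No new connection arises, as every bond that remains joins atoms already joined in the reactant. Four bonds change their order: C7-C5 rises to a double bond, C4-C6 rises to a double bond, O8-S3 rises to a double bond, and C5-C4 drops to a single bond.

What is the reactant? It is a six-membered ring of four carbons, one oxygen and one sulfur, read around as S3, O8, C6, C4, C5, C7 and back to S3. The ring's one carbon-carbon double bond joins C5 and C4. S3 is a stereocentre, bonded to O8 and C7 in the ring and carrying a second oxygen as a double bond outside it.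

What stands at the reacting atoms? C5 has no hydrogen and bears an aryl group, a benzene ring with a cyano group meta to the point of attachment. C4 bears one hydrogen. C6 and C7 are methylene carbons, C6 lying between C4 and O8, C7 between C5 and S3. No bond of the aryl ring or the cyano group changes.

What comes out? The ring opens into two molecules. The diene `[CH2:6]=[CH:4][C:5](=[CH2:7])c1cccc(C#N)c1` has methylene ends at C7 and C6, with the aryl group on C5 and one hydrogen on C4. S3 leaves as `O=[S:3]=[O:8]`, bonded to O8 and the second oxygen alone, and the stereocentre is gone.

What shape do the reacting atoms take at the saddle point? They form a ring of six atoms, and the shape is exo.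

Gas phase, electronic energies, barriers from the reactant at its lowest located minimum; the geometries come from B3LYP-D3(BJ)/def2-SVP. From M06-2X/def2-TZVP to ωB97M-V/def2-TZVP this step's barrier goes from 26.8 kcal/mol to 26.2 kcal/mol: by -0.6 kcal/mol. Of its class 105 steps are computed alike: for them that move has a median of -0.4 kcal/mol, and eight of ten lie between -1.0 kcal/mol and +0.3 kcal/mol: this step lies inside that span. Between M06-2X/def2-TZVP and ωB97M-V/def2-TZVP the class's median move is small, -0.4 kcal/mol: on a next step of this class computed alike it is the allowance that counts: 0.7 kcal/mol around the barrier at M06-2X/def2-TZVP with the median added, as in eight of ten or more of these steps. This step's own sum, 26.4 kcal/mol, misses its barrier at ωB97M-V/def2-TZVP by 0.2 kcal/mol: within the allowance; with nothing added the two barriers lie 0.6 kcal/mol apart; this step is itself among the 105 steps counted.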